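In `C[C:7](=O)[NH:6][C:9](NN)=[C:2]=N` the nitrogen N6 carries one hydrogen and joins two carbons. One is C7, the carbonyl carbon of an acetyl group, which also bears a methyl group and an oxygen. The other is C9, which holds a hydrazino group and is drawn with a double bond to C2. C2 in turn is doubly bonded to a terminal nitrogen that carries a hydrogen.

What must happen to reach `[H]/N=[C:2]([C:7](C)=O)/[C:9](NN)=[N:6]/[H]`? The acetyl group leaves nitrogen and arrives on carbon. C7-N6 breaks and C2-C7 forms. C9-N6 rises to a double bond, and C2-C9 drops to a single bond. The product is drawn with two imine groups side by side, one at C2 and one at C9, and with the ketone at C7 attached to C2.

Which atoms take part at the saddle point? They are C7, N6, C9 and C2, and at the transition state they form a ring of four atoms. The migrating carbon C7 is the one that changes partners, while C9 stays bonded to both N6 and C2 throughout.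

How high is the climb, and at which level does the number stand? The saddle point and the minima on either side of it were optimised at B3LYP-D3(BJ)/def2-SVP, and the remaining levels are single points on those structures. A convention is needed here: barriers are counted from the minimum at the reactant end of the path; unless something else is named they are given in electronic energy, in the gas phase, at B3LYP-D3(BJ)/def2-SVP.

How much does the barrier move when the level changes? The dispersion-free variant with the same basis set comes up at the start: set against B3LYP-D3(BJ)/def2-SVP, B3LYP/def2-SVP//B3LYP-D3(BJ)/def2-SVP moves the barrier, counted from the minimum at the reactant end of the path, by 0.1 kcal/mol, which counts as about the same, both in electronic energy in the gas phase.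

What happens on going to another level with the triple-zeta basis set? In the calculation, set against B3LYP-D3(BJ)/def2-SVP, M06-2X/def2-TZVP//B3LYP-D3(BJ)/def2-SVP raises the barrier, counted from the minimum at the reactant end of the path, by 2.3 kcal/mol, both in electronic energy in the gas phase.

And the remaining level? There, set against B3LYP-D3(BJ)/def2-SVP, ωB97M-V/def2-TZVP//B3LYP-D3(BJ)/def2-SVP moves the barrier, counted from the minimum at the reactant end of the path, by 0.2 kcal/mol, which counts as about the same, both in electronic energy in the gas phase.

With the shifts told, what are the barriers themselves? In the same order of levels, keeping the structures of the saddle point and of the minima on both sides as B3LYP-D3(BJ)/def2-SVP gave them, the barrier in electronic energy above the minimum at the reactant end of the path in the gas phase is 30.4 kcal/mol at B3LYP-D3(BJ)/def2-SVP, 30.3 kcal/mol at B3LYP/def2-SVP, 32.7 kcal/mol at M06-2X/def2-TZVP and 30.6 kcal/mol at ωB97M-V/def2-TZVP.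

Where does the product end lie against the reactant end? The geometry's own level yields a reaction energy in electronic energy between the minima at the two ends of the path at B3LYP-D3(BJ)/def2-SVP in the gas phase that comes to -17.6 kcal/mol. The single points return a reaction energy in electronic energy between the minima at the two ends of the path at B3LYP/def2-SVP//B3LYP-D3(BJ)/def2-SVP in the gas phase that comes to -17.2 kcal/mol. Next stands a reaction energy in electronic energy between the minima at the two ends of the path at M06-2X/def2-TZVP//B3LYP-D3(BJ)/def2-SVP in the gas phase that comes to -16.2 kcal/mol. The series closes with a reaction energy in electronic energy between the minima at the two ends of the path at ωB97M-V/def2-TZVP//B3LYP-D3(BJ)/def2-SVP in the gas phase that comes to -17.9 kcal/mol.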